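Four bonds are drawn as changing in `CC(C)(C)Oc1cc[c:8](-[c:9]2[n:3][o:1][c:6](=O)[o:7]2)o1>>CC(C)(C)Oc1cc[c:8]([N:3]=[C:9]=[O:7])o1.O=[C:6]=[O:1]`: C8-N3 forms, while C8-C9, N3-O1 and C6-O7 break. As drawn, from left to right, this step is a loss of carbon dioxide from a dioxazolone to an isocyanate (the Lossen type).

What do the structures demand? The five-membered ring holds C9, N3, O1, C6 and O7, and C9 carries the furan carbon C8. Cutting N3-O1 and C6-O7 opens that ring and releases C6, its carbonyl oxygen and O1 as carbon dioxide. In the same step C8 moves from C9 to N3. C9-O7 rises to a double bond in the isocyanate, and O1-C6 rises to a double bond in the carbon dioxide.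

Where do the structures come from? The saddle point and the minima on both sides were optimised at B3LYP-D3(BJ)/def2-SVP, and each other level named below is a single point on those structures.

How high is the saddle point? Here the level is B3LYP-D3(BJ)/def2-SVP in the gas phase and the energies are given in electronic energy, unless something else is named; a barrier is counted from the reactant at its lowest located minimum. The calculation gives a 37.8 kcal/mol barrier in electronic energy above the reactant at its lowest located minimum at B3LYP-D3(BJ)/def2-SVP in the gas phase.

What do the other levels give for the same saddle point? Swap the basis set alone and the same structures yield a 36.0 kcal/mol barrier in electronic energy above the reactant at its lowest located minimum at B3LYP-D3(BJ)/6-31G(d)//B3LYP-D3(BJ)/def2-SVP in the gas phase. A change of functional on the original basis set yields a 44.1 kcal/mol barrier in electronic energy above the reactant at its lowest located minimum at PBE0-D3(BJ)/def2-SVP//B3LYP-D3(BJ)/def2-SVP in the gas phase. Two further levels share a functional and differ in basis set. One of them comes to a 43.6 kcal/mol barrier in electronic energy above the reactant at its lowest located minimum at M06-2X/6-311+G(d,p)//B3LYP-D3(BJ)/def2-SVP in the gas phase. The other comes to a 46.3 kcal/mol barrier in electronic energy above the reactant at its lowest located minimum at M06-2X/def2-TZVP//B3LYP-D3(BJ)/def2-SVP in the gas phase. The remaining level comes to a 42.1 kcal/mol barrier in electronic energy above the reactant at its lowest located minimum at ωB97M-V/def2-TZVP//B3LYP-D3(BJ)/def2-SVP in the gas phase.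

How far apart do the two sides of the step lie? The calculation arrives at a -40.4 kcal/mol reaction energy in electronic energy between the separate, relaxed molecules of the two sides at B3LYP-D3(BJ)/def2-SVP in the gas phase. The basis-set swap yields a -35.1 kcal/mol reaction energy in electronic energy between the separate, relaxed molecules of the two sides at B3LYP-D3(BJ)/6-31G(d)//B3LYP-D3(BJ)/def2-SVP in the gas phase. The change of functional yields a -35.2 kcal/mol reaction energy in electronic energy between the separate, relaxed molecules of the two sides at PBE0-D3(BJ)/def2-SVP//B3LYP-D3(BJ)/def2-SVP in the gas phase. The pair sharing a functional yields a -42.0 kcal/mol reaction energy in electronic energy between the separate, relaxed molecules of the two sides at M06-2X/6-311+G(d,p)//B3LYP-D3(BJ)/def2-SVP in the gas phase and a -39.7 kcal/mol reaction energy in electronic energy between the separate, relaxed molecules of the two sides at M06-2X/def2-TZVP//B3LYP-D3(BJ)/def2-SVP in the gas phase. The remaining level yields a -38.2 kcal/mol reaction energy in electronic energy between the separate, relaxed molecules of the two sides at ωB97M-V/def2-TZVP//B3LYP-D3(BJ)/def2-SVP in the gas phase.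

How large is each shift of the barrier against the level of the optimisation? The order stays as before. For the basis-set swap, in electronic energy in the gas phase, the change from B3LYP-D3(BJ)/def2-SVP to B3LYP-D3(BJ)/6-31G(d)//B3LYP-D3(BJ)/def2-SVP lowers the barrier, counted from the reactant at its lowest located minimum, by 1.8 kcal/mol. For the change of functional, in electronic energy in the gas phase, the change from B3LYP-D3(BJ)/def2-SVP to PBE0-D3(BJ)/def2-SVP//B3LYP-D3(BJ)/def2-SVP raises the barrier, counted from the reactant at its lowest located minimum, by 6.3 kcal/mol. Within the pair, in electronic energy in the gas phase, the change from B3LYP-D3(BJ)/def2-SVP to M06-2X/6-311+G(d,p)//B3LYP-D3(BJ)/def2-SVP raises the barrier, counted from the reactant at its lowest located minimum, by 5.8 kcal/mol. For its partner, in electronic energy in the gas phase, the change from B3LYP-D3(BJ)/def2-SVP to M06-2X/def2-TZVP//B3LYP-D3(BJ)/def2-SVP raises the barrier, counted from the reactant at its lowest located minimum, by 8.5 kcal/mol. And for the remaining level, in electronic energy in the gas phase, the change from B3LYP-D3(BJ)/def2-SVP to ωB97M-V/def2-TZVP//B3LYP-D3(BJ)/def2-SVP raises the barrier, counted from the reactant at its lowest located minimum, by 4.3 kcal/mol.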